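Which groups sit on and next to the reacting atoms? The reaction as drawn is `C[N:8]=[N+:3]=[N-:7].c1ccc(C[C:4]#[CH:5])nc1>>C[n:8]1[n:3][n:7][c:4](Cc2ccccn2)[cH:5]1`. The azide `C[N:8]=[N+:3]=[N-:7]` carries a methyl group on N8, at one end of its nitrogen chain. N3 in the middle bears the formal positive charge, and N7 at the other end bears the formal negative charge and no substituent. The alkyne `[CH:5]#[C:4]Cc1ccccn1` has a hydrogen on its terminal carbon C5. Its inner carbon C4 bears a methylene group, and that methylene group joins the ring carbon next to the nitrogen of a pyridine ring.

As drawn, from left to right, this step is a 1,3-dipolar cycloaddition of an azide to an alkyne.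

Which end of the azide meets which end of the alkyne? N8-C5 forms and N7-C4 forms, so two new bonds join the two molecules.

What does the product look like? In `C[n:8]1[cH:5][c:4](Cc2ccccn2)[n:7][n:3]1` the atoms N8, N3, N7, C4 and C5 make up a triazole ring, and the formal charges of the azide are gone. C5-C4, drawn triple in the alkyne, and N3-N7, drawn double in the azide, are now bonds of that ring.

A solvent model enters by single points alone, on the geometries optimised in the gas phase; barriers are told in electronic energy, at B3LYP-D3(BJ)/def2-SVP; the zero of every barrier is the separated molecules.

For this step the calculation gives a barrier of 16.4 kcal/mol in a conductor-like polarizable continuum model of acetonitrile and of 15.2 kcal/mol in the SMD (solvation model based on density) continuum model of acetonitrile; that makes a shift of -1.2 kcal/mol.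

Looking at all 465 counted steps of this class, a median shift of -1.1 kcal/mol is found, and a span of -1.3 kcal/mol to -0.8 kcal/mol for eight of ten; this step, itself counted, lies within that span.

Should a further step of the class come up, take 1.1 kcal/mol off its barrier in the conductor-like model of acetonitrile to estimate the one in the SMD model of acetonitrile, the margin being 0.3 kcal/mol, the span's greatest distance from the median; that margin is on the change of model alone.

Taking this step as the case, 16.4 kcal/mol less 1.1 kcal/mol is 15.3 kcal/mol; computed in the SMD model of acetonitrile, the barrier is 15.2 kcal/mol, so that 0.1 kcal/mol lies between the two, inside the margin; with nothing taken off the gap would be 1.2 kcal/mol.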